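`CC[CH:2]=[C:6]=O.CC[C:9](C)=[C:4]=O`

The question is which bonds change when these two ketenes combine, how high the barrier of this step is, and what that barrier says for a further step of its class. With an ethyl group and a hydrogen on C2, and an ethyl and a methyl group on C9, the reaction as drawn is `CC[CH:2]=[C:6]=O.CC[C:9](C)=[C:4]=O>>CC[C@@H:2]1[C:6](=O)[C@:9](C)(CC)[C:4]1=O`. As drawn, from left to right, this step is a [2+2] cycloaddition of two ketenes to a cyclobutane-1,3-dione. In `CC[CH:2]=[C:6]=O`, C2 is double-bonded to C6, the carbon that also bears an oxygen. In `CC[C:9](C)=[C:4]=O`, C9 has no hydrogen and is double-bonded to C4, which likewise bears an oxygen. Two bonds form between the molecules: C2-C4 forms between the ethyl-bearing carbon of one ketene and the carbonyl carbon of the other, and C6-C9 forms between the remaining carbonyl carbon and the carbon with the methyl group. C2-C6 drops to a single bond, and C9-C4 drops to a single bond. The product `CC[C@H:2]1[C:4](=O)[C@@:9](C)(CC)[C:6]1=O` has a four-membered ring in which the carbonyl carbons C6 and C4 stand opposite each other, and C2 and C9 are stereocentres with a configuration drawn at each. Barriers are told in electronic energy, at B3LYP-D3(BJ)/def2-SVP; the zero of every barrier is the separated molecules; the geometries are those optimised in the gas phase, and a solvent model enters by single-point energies on them. For this step a barrier of 16.5 kcal/mol in the gas phase stands beside one of 13.0 kcal/mol in a conductor-like polarizable continuum model of toluene; that makes a shift of -3.5 kcal/mol. Looking at all 51 counted steps of this class, a median shift of -2.5 kcal/mol is found, and a span of -3.5 kcal/mol to -1.7 kcal/mol for eight of ten; this step, itself counted, lies at the lower edge of that span. As for a further step of this class, take 2.5 kcal/mol off the value in the gas phase, and the result estimates that step's barrier in the conductor-like model of toluene; that estimate has a margin of 1.0 kcal/mol, the farthest that the span runs from its median; such a margin leaves the continuum model's own error aside. For the step at hand, 16.5 kcal/mol less 2.5 kcal/mol gives 14.0 kcal/mol, and the calculation in the conductor-like model of toluene has 13.0 kcal/mol; the gap, 1.0 kcal/mol, lies inside the margin; the barrier in the gas phase, left as it is, lies 3.5 kcal/mol from the value computed in the conductor-like model of toluene.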